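`COC(=O)[N:2]=[N+:5]=[N-:8].COC[CH:4]=[CH2:9]>>COC[C@@H:4]1[N:2](C(=O)OC)[N:5]=[N:8][CH2:9]1`

`COC(=O)[N:2]=[N+:5]=[N-:8].C[Se][CH:4]=[CH2:9]>>COC(=O)[N:2]1[N:5]=[N:8][CH2:9][C@@H:4]1[Se]C`

The two reactions drawn here belong to one class: read from left to right, each is a 1,3-dipolar cycloaddition of an azide to an alkene.

The methoxymethyl member and the methylseleno member start from the same azide, methyl azidoformate: N2 carries the methoxycarbonyl group, N5 bears the formal positive charge and N8 the formal negative charge of the chain of three nitrogens. Each alkene ends in an unsubstituted methylene, C9, double-bonded to C4, which carries one hydrogen and the group that varies. The same two bonds form in both reactions: N2-C4 joins the acylated azide nitrogen to the substituted alkene carbon, and N8-C9 joins the terminal azide nitrogen to the methylene end. From reactants to product as drawn, C4-C9 drops to a single bond and N2-N5 drops to a single bond. The one group that is changed stands on C4, an atom that gains a bond. The alkene of the methoxymethyl member is allyl methyl ether, in which a methylene carbon links C4 to the ether oxygen and its methyl. The alkene of the methylseleno member is methyl vinyl selenide, in which selenium stands directly on C4 and carries a methyl. Each product is a five-membered triazoline ring of N2, N5, N8, C9 and C4, with a double bond between N5 and N8, the methoxycarbonyl group on N2 and the changed group on the stereocentre C4.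

The level and the medium stay the same throughout: B3LYP-D3(BJ)/def2-SVP, in the gas phase; which barrier is the lower is said only for gaps over 1.0 kcal/mol; both kinds of energy are computed on one set of geometries, optimised at B3LYP-D3(BJ)/def2-SVP, with the harmonic frequencies from there; a barrier means, for both members, the height above the separated molecules; a free energy here means 298.15 K and an ideal gas at 1 atm for every molecule; the free energy, unlike the electronic energy, counts that two separate molecules give up free motion to reach one saddle point.

For the methoxymethyl member the barrier in electronic energy is 10.6 kcal/mol, for the methylseleno member it is 13.1 kcal/mol: the methoxymethyl member has the lower barrier, by 2.5 kcal/mol.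

The barriers in free energy are 24.6 kcal/mol for the methoxymethyl member and 26.2 kcal/mol for the methylseleno member; the gap is 1.6 kcal/mol, and the lower barrier is the methoxymethyl member's.

Between electronic energy and free energy the two barriers move by +14.0 kcal/mol (the methoxymethyl member) and +13.1 kcal/mol (the methylseleno member); with its sign, as the methylseleno member's barrier less the methoxymethyl member's, the gap reads +2.5 kcal/mol and then +1.6 kcal/mol: a move of 0.9 kcal/mol.

Among 490 counted pairs that 505 reactions of the class form, the sizes of the moves have these medians: 13.8 kcal/mol for a barrier, 0.5 kcal/mol for a gap; for eight of ten gaps the move is 1.0 kcal/mol or less; the order that is called in electronic energy, in 278 pairs, stands in free energy in 222, is turned round in none and is too close to call in 56; the count takes in this pair too.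

If a further pair of this class is in question, take the gap in electronic energy as the estimate of the gap in free energy, usually to within 1.0 kcal/mol; against a gap's 0.5 kcal/mol, a barrier's own median move is 13.8 kcal/mol: twice as much or more; what is counted is what the change of the kind of energy does to a pair's gap, not the error of the harmonic treatment.

For this pair the gap's move is 0.9 kcal/mol: within the 1.0 kcal/mol that covers eight cases of ten; and the order stands: the lower barrier is the methoxymethyl member's in electronic energy and in free energy.

How often such an estimate holds was counted on some computed cases of the class; for further cases it may hold less often.

Outside that comparison, on the same geometries, the more reliable ωB97M-V/def2-TZVP gives electronic barriers of 18.1 kcal/mol for the methoxymethyl member and 20.9 kcal/mol for the methylseleno member.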